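`COC(=O)[C:1](=[CH2:6])[CH2:2][S@@+:4](C)[CH-:7]C(=O)OC`

Ester groups sit on two of the reacting carbons, C1 and C7, in `COC(=O)[C:1](=[CH2:6])[CH2:2][S@@+:4](C)[CH-:7]C(=O)OC>>COC(=O)[C:1]([CH2:6][C@H:7](C(=O)OC)[S:4]C)=[CH2:2]`. As drawn, from left to right, this step is a [2,3]-sigmatropic rearrangement of an allylic sulfonium or ammonium ylide. Note to self on the left side: this is one molecule, neutral overall as drawn, with the positive formal charge on S4 and the negative one on C7, the two atoms bonded to each other. C7 carries one hydrogen beside its methyl ester group. S4 bears a methyl group and is also bonded to C2, a methylene carbon. C2 is attached to C1, and C1 is double-bonded to C6, a methylene end. Read along the connections, the reacting atoms make the chain C7, S4, C2, C1, C6. C6-C7 forms and C2-S4 breaks. C1-C2 rises to a double bond, and C6-C1 drops to a single bond. What is new in the product: S4 is neutral, C7 is a drawn stereocentre bearing hydrogen, the ester group, the methyl-substituted S4 and C6, and the methylene end of the double bond is now C2.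

In this class one molecule passes through the saddle point; level, geometries and harmonic frequencies: B3LYP-D3(BJ)/def2-SVP, gas phase; both barriers count from the reactant at its lowest located minimum. To the electronic barrier is added the change in zero-point energy, the energy that a molecule's vibrations keep even at absolute zero. This step's barrier is 7.8 kcal/mol in electronic energy and 7.0 kcal/mol with zero-point energy: a correction of -0.8 kcal/mol. 67 steps of the class are counted: their median correction is -0.9 kcal/mol, and four of five run from -1.5 kcal/mol to -0.6 kcal/mol; this step's correction lies inside that range. Once 0.9 kcal/mol was taken off, the electronic barrier came within the margin, 0.6 kcal/mol, of the barrier with zero-point energy in at least four of five counted steps; estimate a further step likewise. Applied here the rule yields 6.9 kcal/mol, the calculation 7.0 kcal/mol; that leaves 0.1 kcal/mol, which is inside the margin.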